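The groups at the reacting atoms can be read straight off the drawing: `CCCc1ccc(-[c:9]2[n:7][s:4][c:1](=O)[o:2]2)cc1>>CCCc1ccc([C:9]#[N+:7][S-:4])cc1.O=[C:1]=[O:2]`. C9 carries a phenyl ring, and that ring carries a straight propyl chain at the para position. C9 has two further neighbours, N7 and O2, both inside the heterocycle. C1 carries an exocyclic carbonyl oxygen, and its two neighbours in the heterocycle are S4 and O2. N7 and S4 carry no substituent: N7 is bonded to C9 and S4 alone, and S4 to N7 and C1 alone. O2 likewise has two neighbours, C1 and C9. The heterocycle is a five-membered ring, and its members in order around it are C9, N7, S4, C1 and O2. Hydrogen stands on none of these five atoms. The aryl group on C9 is the one carbon substituent on the heterocycle.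

The step drawn here, read from left to right, is a loss of carbon dioxide from a 1,3,4-oxathiazol-2-one to a nitrile sulfide.

Two bonds break in it, C9-O2 and S4-C1, and both lie in the heterocycle. C9-O2 has the aryl-bearing carbon at one end, and S4-C1 has the carbonyl carbon at one end. Cutting both bonds removes C1 and O2 from the heterocycle as one unit, with the carbonyl oxygen still on C1. That unit is carbon dioxide, `O=[C:1]=[O:2]`, and C1-O2 rises to a double bond there. What remains is the open chain of C9, N7 and S4, `CCCc1ccc([C:9]#[N+:7][S-:4])cc1`, with the aryl group still on C9. C9-N7 is drawn as a triple bond in this product. N7 bears a formal positive charge and S4 a formal negative charge, whereas the reactant as drawn bears formal charges on none of its atoms. The bond between nitrogen and sulfur stands on both sides of the arrow, as does the bond from C9 to the phenyl ring. The propyl chain and the phenyl ring keep all their connections. No pair of atoms that is unbonded in the reactant ends up bonded in the products. The step takes one molecule to two.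

Energies are electronic, at B3LYP-D3(BJ)/def2-SVP in the gas phase, counted from the minimum at the reactant end of the path; how far a bond has come means the share made of its change in Wiberg bond order between the path's two ends. 33.5 kcal/mol is the barrier, +8.4 kcal/mol the reaction energy. The saddle point has C9-O2 at 2.05 Å (bond order 0.27) and S4-C1 at 2.19 Å (bond order 0.53).

The 44 steps of its class, computed alike, have a median of 62% for how far the two breaking bonds have come at the saddle point, and eight of ten lie between 61% and 63%; here it is 62% on the mean: this step lies at that median. Of these steps the half with a reaction energy of +8.6 kcal/mol or under has its saddle points at a median of 62%, the other half at 62%: within a point of each other: in this class the two halves do not part; this step is of the less uphill half. Taken class by class, 87 classes computed alike: the classes' saddle points lie at a median of 27% in the third with the most downhill median reaction energies (-107.9 kcal/mol to -31.5 kcal/mol), 39% in the middle third, 51% in the third at the uphill end (-9.5 kcal/mol to +39.7 kcal/mol); this step's class, at +8.6 kcal/mol, belongs to the last third; for related steps textbooks know this direction, the more downhill the earlier the saddle point, as the Hammond postulate. Over the steps of this step's class the bond in C9-O2's place is the further along at the saddle point in 100 of every 100, the one in S4-C1's place in 0; in 0 the two are level or no call can be made; in this step C9-O2 is the further along. Within one point of the median of this step's class: there lie eight of ten or more of its steps, and so much a next step of the class has to allow for. This step's barrier is better taken from ωB97M-V/def2-TZVP, which on the same geometries gives 41.0 kcal/mol. ωB97M-V/def2-TZVP also gives this step a reaction energy of +17.1 kcal/mol, though it may overshoot there. At ωB97M-V/def2-TZVP the median reaction energy for this step's class would be about +18 kcal/mol in place of +8.6 kcal/mol.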